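Which groups sit at the reacting atoms of `O=C[C:8]1=[CH:6][CH2:3][O:9][S@@:4](=O)[CH2:1]1>>O=C[C:8]([CH:6]=[CH2:3])=[CH2:1].O=[S:4]=[O:9]`? C8 carries a formyl group and C6, next to it, one hydrogen; C1 and C3 are methylene carbons, C1 bound to S4 and C3 to O9.

The step drawn here, read from left to right, is a retro-hetero-Diels-Alder loss of sulfur dioxide from a sultine to a diene.

What is the reactant? The sultine `O=C[C:8]1=[CH:6][CH2:3][O:9][S@@:4](=O)[CH2:1]1` is a six-membered ring of C1, C8, C6, C3, O9 and S4, with a double bond between C8 and C6; S4 bears one further oxygen outside the ring.

What stands on the product side? The diene `[CH2:3]=[CH:6][C:8](=[CH2:1])C=O`, with the formyl group on C8 and methylene ends at C1 and C3, and sulfur dioxide `O=[S:4]=[O:9]`, made of S4, O9 and that outer oxygen.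

Which bonds are gone? C1-S4 breaks and C3-O9 breaks.

Which double bonds are new? C1-C8 rises to a double bond, C6-C3 rises to a double bond, O9-S4 rises to a double bond, and C8-C6 drops to a single bond.

Reaction energies are differences between the separate, relaxed molecules of the two sides; both levels are run on one set of geometries, from B3LYP-D3(BJ)/def2-SVP; electronic energies in the gas phase are used throughout.

From M06-2X/def2-TZVP to ωB97M-V/def2-TZVP this step's reaction energy goes from 15.1 kcal/mol to 12.6 kcal/mol; the shift is -2.5 kcal/mol.

In this class, with 326 steps counted, the same change of level shifts the reaction energy by -2.0 kcal/mol in the median, by -2.5 kcal/mol to -1.1 kcal/mol in eight of ten; among those counted, this step lies at the lower end of that span.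

Given a further step of the class, the estimate of the reaction energy at ωB97M-V/def2-TZVP is the value at M06-2X/def2-TZVP less 2.0 kcal/mol, give or take 0.9 kcal/mol, that span's farthest reach from its median; such a margin covers the move from one level to the other and says nothing of the error left at the second.

For this step the rule yields 15.1 kcal/mol less 2.0 kcal/mol, that is 13.1 kcal/mol; the value computed at ωB97M-V/def2-TZVP is 12.6 kcal/mol, a gap of 0.5 kcal/mol, inside the margin.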